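Bonds to sort out in `C[BH-:8](C)[O+:3]=[C:7]1CCC1>>C[B:8](C)[O:3][CH:7]1CCC1`: H8-C7 forms, B8-H8 breaks. The step drawn here, read from left to right, is a hydride shift from boron to carbon in the Lewis adduct of a borane and a carbonyl compound. Left side: the adduct of dimethylborane and cyclobutanone. B8 has four neighbours, two methyl carbons, H8 and O3, and carries the formal minus charge. O3 carries the formal plus charge and is double-bonded to C7. C7 belongs to a four-membered carbon ring, completed by three methylene groups. H8 passes from B8 to C7, and C7-O3 drops to a single bond. Right side: cyclobutyl dimethylborinate, with both formal charges gone. B8 has three neighbours now, the two methyl carbons and O3. C7 has four: O3, the former H8 and its two ring neighbours. O3 is a two-connected oxygen between B8 and C7. Nothing was optimised in a solvent model: the gas-phase geometries are kept, and the energy in such a model is computed on them as they are; the level is B3LYP-D3(BJ)/def2-SVP throughout, and the kind of energy is electronic; as its zero a barrier has the reactant at its lowest located minimum. This step's barrier stands at 15.0 kcal/mol in a conductor-like polarizable continuum model of acetonitrile and at 15.9 kcal/mol in the SMD (solvation model based on density) continuum model of acetonitrile, and the shift is +0.9 kcal/mol. Looking at all 257 counted steps of this class, the shift of the barrier has +0.6 kcal/mol as its median and +0.3 kcal/mol to +0.8 kcal/mol as the span of eight in ten; this step is one of the counted; it lies above that span. If a further step of this class is in question, the estimate of the barrier in the SMD model of acetonitrile is the value in the conductor-like model of acetonitrile plus 0.6 kcal/mol, the margin being 0.3 kcal/mol, the farthest that the span runs from its median; what the margin covers is the shift's spread among the counted steps, not a model's error. With this step's own numbers the rule reads 15.0 kcal/mol plus 0.6 kcal/mol, or 15.6 kcal/mol, while the SMD model of acetonitrile gives 15.9 kcal/mol; the two lie 0.3 kcal/mol apart, inside the margin; had nothing been added, 0.9 kcal/mol would lie between the two; a step past the span's end nearer the median may still be inside the margin, which goes by the longer side.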